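`CC(C)/[CH:3]=[S+:2]/[O-:4].C/[CH:5]=[CH:7]\C(F)(F)F`

Five atoms, C3, S2, O4, C5 and C7, make up the ring of reacting atoms at the saddle point of this step, drawn as `CC(C)/[CH:3]=[S+:2]/[O-:4].C/[CH:5]=[CH:7]\C(F)(F)F>>CC(C)[C@@H:3]1[S:2][O:4][C@@H:5](C)[C@H:7]1C(F)(F)F`. The step drawn here, read from left to right, is a 1,3-dipolar cycloaddition of a sulfine (a thiocarbonyl oxide) to an alkene. This sulfine has two forms, and this step starts from the one with the larger group on carbon across from the oxygen; its barrier and reaction energy count from that form alone.

The sulfine `CC(C)/[CH:3]=[S+:2]/[O-:4]` is a chain of three atoms, C3, S2 and O4, with a double bond between C3 and S2, a formal positive charge on S2 and a formal negative charge on O4; C3 carries the isopropyl group and one hydrogen. The alkene `C/[CH:5]=[CH:7]\C(F)(F)F` has its double bond between C5 and C7; C5 carries a methyl group and C7 a trifluoromethyl group, each beside one hydrogen, and these two groups stand on the same side of the double bond. With the methyl group as reference, the saddle point is the exo one. Two bonds form: C3-C7 joins the carbon end of the sulfine to the alkene carbon bearing the trifluoromethyl group, and O4-C5 joins the oxygen to the alkene carbon bearing the methyl group. C3-S2 drops to a single bond, and C7-C5 drops to a single bond. The product `CC(C)[C@@H:3]1[S:2][O:4][C@@H:5](C)[C@H:7]1C(F)(F)F` holds a new ring of five atoms, closed through sulfur and oxygen, with both formal charges gone; C3, C5 and C7 are each drawn as a stereocentre.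

The two barriers told here count from the separated molecules; in this class two molecules meet at the saddle point; all at B3LYP-D3(BJ)/def2-SVP, geometries and harmonic frequencies too, as ideal gases at 298.15 K and 1 atm each. To reach a free energy of activation the electronic barrier is corrected for zero-point energy, for thermal enthalpy and, through minus the temperature times its change, for entropy. In electronic energy the barrier is 4.8 kcal/mol, in free energy 20.2 kcal/mol: this step's correction comes to +15.4 kcal/mol. Taken alone the entropy term amounts to +14.5 kcal/mol; joining two freely moving molecules into one unit at the saddle point trades translation and rotation for vibration. The class is counted over 491 steps: their median correction is +14.9 kcal/mol, and four in five of them fall between +14.0 kcal/mol and +15.8 kcal/mol; the step told here lies inside that range. The rule to carry over: electronic barrier plus 14.9 kcal/mol gives the barrier in free energy, within 0.9 kcal/mol for at least four in five counted steps. This step's own sum, 19.7 kcal/mol, misses the computed 20.2 kcal/mol by 0.5 kcal/mol: inside the margin. A basis as small as def2-SVP describes oxidised sulfur poorly. This step's electronic barrier is better taken from ωB97M-V/def2-TZVP, which on the same geometries gives 17.4 kcal/mol.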